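On seeing `O=[S@]1NC(Cc2ccc3c(Br)ccc([S@:8]([CH2:9][CH:5]=[CH2:2])=[O:7])c3c2)=NO1>>O=[S@]1NC(Cc2ccc3c(Br)ccc([S:8][O:7][CH2:2][CH:5]=[CH2:9])c3c2)=NO1`, the forecaster thought of the strongly polarised sulfur-oxygen bond. It reasoned that O7 should be a good internal nucleophile. The forecaster judged the allylic bond from carbon to sulfur to be weak.

What changes between the drawn structures? As drawn, the step is a [2,3]-sigmatropic shift of an allyl sulfoxide. In the reactant, S8 bears O7, the aryl group and C9, and C5 links C9 to C2 in the allyl chain. In the product, S8 bears the aryl group and O7 alone, and O7 is bonded to C2. The C2-O7 bond forms and the C9-S8 bond breaks. C5-C9 rises to a double bond, C2-C5 drops to a single bond, and S8-O7 drops to a single bond.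

How high should the barrier be? The forecaster reasoned that no charge separation should develop beyond that of the sulfoxide. It argued that the allowed pericyclic array would hold the barrier down. The forecaster expected the aryl group to ease the step slightly through conjugation of the sulfur lone pair. It judged the bromine and the distant heterocycle too remote to matter much. It expected no hindrance at C2, with no substituents on the alkene ends.

What should the two bonds look like at the transition state? The forecaster reasoned that the sulfoxide is more stable than the product, so it expected substantial cleavage of C9-S8 there. The large radius of sulfur should add to that stretch. The forecaster pictured the bonding at C2-O7 as weak, and it expected that bond to stay long against a normal single bond.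

Now the height of the barrier. OrbMol v2, a neural network potential, gave the geometries and energies. The zero is the minimum at the reactant end of the path, the scale gas-phase electronic energy, unless said otherwise. For this step the calculation arrives at a barrier that comes to 23.8 kcal/mol. The blind forecast of 20.0 kcal/mol for the barrier lies 3.8 kcal/mol under the calculated value. The balance of the step comes to a reaction energy of 0.9 kcal/mol between the minima at the two ends of the path. Only one starting conformer was followed.

What do the bonds look like in the saddle-point structure? The Wiberg bond orders come from GFN2-xTB. For the bonds that form and break, the computed values are a C2-O7 bond order of 0.36 at the transition state and a C9-S8 bond order of 0.34. The allyl chain has a C5-C9 bond order of 1.52 beside a C2-C5 bond order of 1.42. On sulfur there is an S8-O7 bond order of 1.59.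

What of the bond between C9 and S8? The optimised structures have C9-S8 at 1.84 Å at the reactant end of the path and C9-S8 at 2.44 Å at the transition state. The forecast of 2.40 Å for C9-S8 is 0.04 Å shorter than the calculated value.

And the forming bond? The calculation places C2-O7 at 2.00 Å at the transition state, with C2-O7 at 1.44 Å at the product end of the path. The blind forecast of 2.10 Å for C2-O7 at the transition state is 0.10 Å longer than the calculated value. The potential's training target was ωB97M-V/def2-TZVPD, which it reproduces approximately. The energy of the saddle point was lowered by three tenths of a kcal/mol, a correction fitted to DFT on steps of this kind.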